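Seeing `[C-:4]#[O+:1].CC[C:9](=O)[NH:5]O>>CC[C:9](=O)[C:4](=[O:1])[NH:5]O`, the forecaster thought of an insertion of carbon monoxide into the amide bond between C9 and N5.

Which atoms belong to whom? Partner A is `[C-:4]#[O+:1]`, which bears O1 and C4, and partner B is `CC[C:9](=O)[NH:5]O`, which bears N5 and C9. The drawing fixes the bookkeeping. C9-C4 forms, N5-C4 forms and N5-C9 breaks, while C4-O1 drops to a double bond. C9 keeps its ethyl group and its carbonyl oxygen, and N5 keeps its hydrogen and its hydroxyl group.

How hard should this step be? The forecaster argued that nothing would assist it. It reasoned that C4 would have to attack C9 while taking up the lone pair of N5. The forecaster expected the amide bond to be strengthened by delocalisation of the nitrogen lone pair into the acyl carbonyl. The forecaster thought that the hydroxyl group on N5 would make the nitrogen a poorer donor, but that it would also make it a somewhat better departing group. The forecaster reasoned that the product would gain a carbon-carbon bond and a new amide bond, and that it would lose the triple bond of carbon monoxide. The forecaster concluded that the barrier should carry the full cost of a three-membered arrangement. It should lie in the range of unassisted insertions of carbon monoxide into single bonds.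

What should the saddle point look like? The forecaster pictured both new bonds as partly formed there. It reasoned that the attack of C4 on C9 would lead and that the nitrogen transfer would follow. The C9-C4 contact was therefore expected to be the shorter of the two. With N5-C9 partly broken as well, the saddle point should lie near the middle of the path, and the forecaster concluded that it would be central.

How high is the climb? Unless something else is named, an energy here is an electronic energy at ωB97M-V/def2-TZVP on geometries from B3LYP-D3(BJ)/def2-SVP in the gas phase, and a barrier is counted from the separated molecules. In the calculation, with the saddle point and the minima on both sides kept as optimised at B3LYP-D3(BJ)/def2-SVP, the barrier in electronic energy above the separated molecules in the gas phase comes to 50.7 kcal/mol at B3LYP-D3(BJ)/def2-SVP, 58.2 kcal/mol at M06-2X/def2-TZVP and 58.1 kcal/mol at ωB97M-V/def2-TZVP. The blind forecast of 55.0 kcal/mol for the barrier in electronic energy above the separated molecules at ωB97M-V/def2-TZVP//B3LYP-D3(BJ)/def2-SVP in the gas phase came out 3.1 kcal/mol too low.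

Where do the atoms stand at the top? Take the carbon-carbon contact. The product end of the path has C9-C4 at 1.54 Å at the product end of the path, and the transition state has C9-C4 at 1.58 Å at the transition state. The forecast of 1.85 Å for C9-C4 came out 0.27 Å too long.

The other new bond comes next. The optimised path ends with N5-C4 at 1.35 Å at the product end of the path and passes through N5-C4 at 1.80 Å at the transition state. The forecast of 2.05 Å for N5-C4 came out 0.25 Å too long.

That leaves the bond that the reactant brings along. Its path begins with N5-C9 at 1.36 Å at the reactant end of the path and reaches N5-C9 at 1.65 Å at the transition state.

Which partner pays for the shape of the transition state? The electronic distortion energy of partner B at B3LYP-D3(BJ)/def2-SVP in the gas phase, 35.9 kcal/mol, is larger than that of partner A, 0.9 kcal/mol. The calculation also has an electronic interaction energy of 13.8 kcal/mol between the two distorted partners at the transition state at B3LYP-D3(BJ)/def2-SVP in the gas phase.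

And the frontier orbitals? The gap from the HOMO of partner B to the LUMO of partner A at B3LYP-D3(BJ)/def2-SVP, 5.6 eV, is smaller than the gap from the HOMO of partner A to the LUMO of partner B at B3LYP-D3(BJ)/def2-SVP, 10.6 eV.

How far along is the saddle point? Bond orders are Wiberg bond orders in the IAO basis and charges are IAO charges, at B3LYP-D3(BJ)/def2-SVP. The computed structure carries C9-C4 with a bond order of 0.79 at the transition state, N5-C4 with a bond order of 0.51 and N5-C9 with a bond order of 0.66. Along the path the bonds change in one stage. For the carbon-carbon contact, C9-C4 has covered 86% of the way to its product bond order at the transition state. On the new carbon-nitrogen contact, N5-C4 has covered 40% of the way to its product bond order. At the amide link, N5-C9 has covered 47% of the way to its product bond order. The three forming and breaking bonds have made 58% of their change in bond order on average. The structure has a synchronicity of 0.75 at the transition state. The blind forecast that the transition state would be central holds: the transition state is central.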